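The ring of atoms in which the bonds change can be traced in the reaction as drawn: `C[N+:9]([B-:6](F)(F)[CH2:3][C:4](c1cccnc1)=[CH2:5])=[CH2:7]>>C[N:9]([B:6](F)F)[CH2:7][CH2:5][C:4](c1cccnc1)=[CH2:3]`. The step drawn here, read from left to right, is a transfer of the allyl group from boron to the imine carbon within the adduct of an allylborane with an imine, over a ring of six, giving an aminoborane.

Six atoms make up that ring, in this order: B6, C3, C4, C5, C7 and N9. The reactant is one neutral molecule with two formal charges, negative on B6 and positive on N9. B6 holds four bonds on this side, two of them to fluorine, and one of the others joins it to the methylene carbon C3. C3 belongs to a three-carbon allyl unit, whose double bond lies between C4 and the methylene end C5. A pyridine ring, joined at its three-position, sits on the central carbon C4. N9 bears a methyl group and is doubly bonded to the methylene carbon C7. The product is again one molecule, now with no formal charge on any atom, and B6 holds three bonds there. On the product side C5-C7 is the new bond, and C3-B6 is gone. C5-C4 drops to a single bond, C4-C3 rises to a double bond, and N9-C7 drops to a single bond. The alkene end of the product is C3, and C5 is a saturated methylene carbon. A chain of two methylene carbons, C7 and C5, links N9 to C4 in the product.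

The level is B3LYP-D3(BJ)/def2-SVP in the gas phase, for geometries and harmonic frequencies too; for both reaction energies the reactant side's energy is taken off the product side's: a difference between the reactant and the product, each at its lowest located minimum; throughout this class one molecule becomes another. The correction of this step is +1.8 kcal/mol: its reaction energy is -22.7 kcal/mol in electronic energy and -20.9 kcal/mol with zero-point energy. Every vibration keeps some energy even at absolute zero, its zero-point energy; the number of molecules stays the same, so no free motion is traded for vibration: the correction comes from vibrations that have grown stiffer or softer. Over all 14,077 computed steps in which one molecule becomes another, whatever their class, none larger than 26 non-hydrogen atoms, the middle one of the corrections is 0.0 kcal/mol; four in five stay between -0.9 kcal/mol and +1.8 kcal/mol; so a step of no known class is estimated by its electronic reaction energy unchanged, with 1.8 kcal/mol as the margin. The 42 steps counted for this class have their median correction at +1.8 kcal/mol, and four in five of the corrections lie between +1.4 kcal/mol and +2.2 kcal/mol; this step's own correction lies inside that range. Knowing the class sharpens the estimate: add 1.8 kcal/mol to the electronic reaction energy of a further step to reach the one with zero-point energy, margin 0.4 kcal/mol, that range's farthest reach from its median; both margins are on the correction between the two kinds of energy, neither on the level's own error. On this step the coarser rule adds nothing: -22.7 kcal/mol against -20.9 kcal/mol computed, 1.8 kcal/mol apart, inside the coarser rule's margin of 1.8 kcal/mol. With the class's median, -22.7 kcal/mol plus 1.8 kcal/mol, the estimate for this step, -20.9 kcal/mol, meets the computed value to the tenth; here the class's rule comes nearer.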